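Start with the groups on the reacting atoms in `C[Si](C)(C)[C:9](=[CH2:8])[N-:5][N+:2]#[C:1]C>>C[Si](C)(C)[C:9]1=[N:5][N:2]=[C:1](C)[CH2:8]1`: a trimethylsilyl group sits on C9, a methyl group sits on C1, and C8 is a methylene end carrying two hydrogens. As drawn, from left to right, this step is a 1,5-electrocyclisation of an N-vinyl nitrile imine.

The reactant is an open chain of five reacting atoms, C8, C9, N5, N2 and C1, with the silicon and the methyl carbon attached to it. C8 and C9 are joined by a double bond. C9 is also bonded to N5, which carries the formal negative charge and no hydrogen. N5 is bonded to N2, which carries the formal positive charge, and N2 is joined to C1 by a triple bond. Neither nitrogen bears any group beyond its neighbours in the chain. The two ends of the chain are C8 and C1, and these are the atoms that meet.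

C1-C8 forms and closes the ring. That is the one new bond, and no bond breaks. The bonds along the chain are redrawn: N5-C9 rises to a double bond, C9-C8 drops to a single bond, and C1-N2 drops from a triple to a double bond. The product is a neutral ring of five atoms with the two nitrogens side by side. In it C9 bears the trimethylsilyl group and a double bond to N5, C1 bears the methyl group and a double bond to N2, and C8 is a ring methylene between them. Both formal charges are gone.

Gas phase, electronic energies, barriers from the reactant at its lowest located minimum; the geometries come from B3LYP-D3(BJ)/def2-SVP. The barrier of this step: 16.7 kcal/mol at B3LYP-D3(BJ)/def2-SVP; 15.3 kcal/mol at B3LYP-D3(BJ)/def2-TZVP; the move, -1.4 kcal/mol. Over 100 steps of the class, computed alike, that change has a median of -1.2 kcal/mol; its middle eight tenths run from -1.5 kcal/mol to -0.8 kcal/mol: this step lies inside that span. Add the class's median to a barrier at B3LYP-D3(BJ)/def2-SVP: in eight of ten or more of these steps the sum lay within 0.4 kcal/mol of the barrier at B3LYP-D3(BJ)/def2-TZVP; on a next step of the class allow for as much. For this step the sum is 15.5 kcal/mol and the barrier at B3LYP-D3(BJ)/def2-TZVP 15.3 kcal/mol: 0.2 kcal/mol apart, within the allowance; taken as it is, the barrier at B3LYP-D3(BJ)/def2-SVP misses that at B3LYP-D3(BJ)/def2-TZVP by 1.4 kcal/mol; this step is one of the 100 steps counted.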